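The forecaster thought first of a diene and an alkene tied into one chain. Drawn, the step is `C[C:5](=[CH2:4])/[CH:2]=[CH:7]/COC/[CH:6]=[CH:1]/F>>C[C:5]1=[CH:2][C@H:7]2COC[C@@H:6]2[C@@H:1](F)[CH2:4]1`. The step drawn here, read from left to right, is an intramolecular Diels-Alder reaction.

What can be read off the drawing? C4, C5, C2 and C7 make up the diene, with a methyl group on C5. C6 and C1 are the alkene carbons, with fluorine on C1. A methylene, the ether oxygen and a second methylene link C7 to C6. Two bonds form, C4-C1 and C7-C6. C5-C2 rises to a double bond, while C4-C5, C2-C7 and C1-C6 each drop to a single bond. The product has a six-membered carbon ring fused to a five-membered ring holding the oxygen. The two rings meet at C7-C6, and this path has a trans ring fusion.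

How high should the climb be? The forecaster reasoned that the methyl group would raise the diene slightly. It thought the fluorine would be a weak perturbation. The forecaster judged that no strong pairing of the partners would lower the barrier. It concluded that the tether would help and that the trans approach would pay a small penalty.

Which new bond should be the shorter one at the saddle point? The forecaster reasoned that the short linker would hold C7-C6 close and that this bond should be the more advanced. It expected C4-C1 to stay longer because the fluorinated carbon and the remote diene end would lag.

Where on the path should the saddle point lie? The forecaster pictured a diene only partly flattened toward the new ring. It concluded that the transition state should be central.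

What has to be established first is whether one saddle point joins the two ends. The calculation finds a saddle point with a single imaginary frequency of 497i cm-1. The path has a single stage. What moves in that mode? C4-C1 makes up 62% of the stretching of the two forming bonds in the imaginary mode, and C7-C6 makes up 38% of the stretching of the two forming bonds in the imaginary mode.

Now the distances, one bond at a time. The optimised structure has C4-C1 at 2.30 Å at the transition state. The forecast of 2.35 Å for C4-C1 came out 0.05 Å too long, which counts as a hit. And the tethered bond? The same structure has C7-C6 at 2.21 Å. The forecast of 2.15 Å for C7-C6 came out 0.06 Å too short, which counts as a hit. C4-C1 at the transition state, 2.30 Å, is longer than C7-C6, 2.21 Å. Where do these two bonds end up? The path closes with C4-C1 at 1.53 Å at the product end of the path and C7-C6 at 1.53 Å.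

How high is the climb to this structure? The setting, unless another is named: electronic energy, ωB97M-V/def2-TZVP//B3LYP-D3(BJ)/def2-SVP, the gas phase, with a barrier measured from the reactant at its lowest located minimum. The calculation gives a 31.3 kcal/mol barrier at ωB97M-V/def2-TZVP//B3LYP-D3(BJ)/def2-SVP in the gas phase, in electronic energy, above the reactant at its lowest located minimum. The blind forecast of 26.0 kcal/mol for the barrier in electronic energy above the reactant at its lowest located minimum at ωB97M-V/def2-TZVP//B3LYP-D3(BJ)/def2-SVP in the gas phase came out 5.3 kcal/mol too low. And the balance from one end of the step to the other? Next comes a reaction energy of -39.8 kcal/mol at ωB97M-V/def2-TZVP//B3LYP-D3(BJ)/def2-SVP in the gas phase, in electronic energy, between the reactant and the product, each at its lowest located minimum.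

A second yardstick is needed for the saddle point itself. Charges are IAO charges and bond orders are Wiberg bond orders in the IAO basis, at B3LYP-D3(BJ)/def2-SVP. The new bonds carry a bond order of 0.33 for C4-C1 at the transition state and a bond order of 0.32 for C7-C6. Inside the diene the structure has a bond order of 1.52 for C4-C5, a bond order of 1.32 for C5-C2 and a bond order of 1.50 for C2-C7. The alkene stands at a bond order of 1.50 for C1-C6.

Does one new bond run ahead of the other? C4-C1 has covered 33% of the way to its product bond order, and C7-C6 has covered 33% of the way to its product bond order. C7-C6 and C4-C1 are about equally far along at the transition state, with a synchronicity of 1.00 at the transition state. Along the path C4-C1 and C7-C6 change together.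

Where, then, does the saddle point stand on the path as a whole? On average the two forming bonds stand at 33% of their change in bond order at the transition state. The blind forecast that the transition state would be central does not hold: this is an early transition state.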